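How far along its path does the saddle point of this step lie, and where does that place it among the steps of its class?

At the reactant end of the path, before any bond has started to change, two separate molecules stand on the left of this scheme: `[CH2:6]=[O+:2][O-:8].C[C:7](C)=[CH:1]C=O>>C[C:7]1(C)[CH2:6][O:2][O:8][C@@H:1]1C=O`. The step drawn here, read from left to right, is a 1,3-dipolar cycloaddition of a carbonyl oxide to an alkene.

The molecule with the formal charges is a chain of three atoms. C6 is a methylene end, carrying two hydrogens and joined by a double bond to O2. O2 is the central atom of the chain and bears the formal positive charge. O8 is the terminal oxygen, joined to O2 by a single bond, and bears the formal negative charge. The other molecule is an aldehyde with a carbon-carbon double bond between C7 and C1. C7 carries two methyl groups. C1 carries one hydrogen and the formyl group, whose carbon is bonded directly to C1.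

The product is a neutral molecule with a five-membered ring of three carbons and two adjacent oxygens. Going round that ring from C7, one meets C6, O2, O8 and C1, and then C7 again. Each end of the chain binds one end of the alkene double bond, and O2 stays between them. Two new bonds close the ring. C6-C7 forms between the methylene end and the carbon with the two methyl groups. O8-C1 forms between the terminal oxygen and the carbon with the formyl group. In the same step C6-O2 drops to a single bond and C7-C1 drops to a single bond. The oxygen-oxygen bond is drawn single on both sides of the scheme, and in the product O2 and O8 carry no formal charge.

C7 ends as a ring carbon carrying both methyl groups. C1 ends as a ring carbon carrying its hydrogen and the formyl group, and it is drawn as a defined stereocentre. The formyl group itself is drawn unchanged on both sides. The transition state on this path has the exo shape, with the formyl group s-cis to the reacting C7-C1 double bond.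

At B3LYP-D3(BJ)/def2-SVP in the gas phase: electronic energies, counted from the complex of the two partners; a bond's progress is the share made of its change in Wiberg bond order between the path's two ends. The step has a barrier of 3.0 kcal/mol and a reaction energy of -50.6 kcal/mol. At the saddle point C6-C7 measures 2.27 Å (bond order 0.27) and O8-C1 measures 2.43 Å (bond order 0.18). There the two forming bonds have come 22% of their way on the mean; in its class, 97 steps computed alike, the median is 21% and eight of ten lie between 17% and 27%: this step lies inside that span. These steps split at their median reaction energy, -52.6 kcal/mol: the more downhill half has its saddle points at a median of 20%, the other half at 25%: in this class the bonds have come less far at the saddle points of the more downhill steps; this step is of the less downhill half. Beside two other classes computed alike, from the most downhill on, each with its median reaction energy and the median of how far the bonds have come at its saddle points: this step's class, 97 steps: -52.6 kcal/mol, 21%; a six-electron ring closure of a dienylketene to a cyclohexa-2,4-dienone, 138 steps: -29.2 kcal/mol, 27%; a Chugaev elimination, 110 steps: +5.0 kcal/mol, 46%. A next step of this step's class has 6 points to allow for around the class's median: eight of ten or more of its steps keep within that; less far the more downhill that next step is. For steps of this kind the more reliable ωB97M-V/def2-TZVP puts the reaction energy about 6 kcal/mol lower than B3LYP-D3(BJ)/def2-SVP does, which would make it about -57 kcal/mol for this step. At ωB97M-V/def2-TZVP the median reaction energy for this step's class would be about -59 kcal/mol in place of -52.6 kcal/mol.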